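`O=c1o[cH:3][c:5](C(F)(F)F)[cH:9][cH:1]1.c1ccc([C:6]#[CH:7])nc1`

Which bonds have to be made and which broken between the labelled atoms C1, C3, C6 and C7? Read them off the reaction as drawn: `O=c1o[cH:3][c:5](C(F)(F)F)[cH:9][cH:1]1.c1ccc([C:6]#[CH:7])nc1>>O=C1O[C@@H:3]2[C:5](C(F)(F)F)=[CH:9][C@H:1]1[CH:7]=[C:6]2c1ccccn1`. As drawn, from left to right, this step is a Diels-Alder reaction of a 2-pyrone with an alkyne.

What are you looking at on the left? The first molecule is the pyrone, a six-membered ring of C1, C9, C5, C3, a ring oxygen and a carbonyl carbon. Write it with localised double bonds and you have them at C1-C9 and C5-C3, with C9-C5 single between them. C1 carries a hydrogen and stands beside the carbonyl carbon. C3 carries a hydrogen and stands beside the ring oxygen. C9 carries a hydrogen, and C5 carries the trifluoromethyl group.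

And the second molecule? It is a terminal alkyne: C7 is the end carbon with its hydrogen, and C6 carries a pyridine ring, joined through the ring carbon next to the pyridine nitrogen.

Which end goes where? C1-C7 forms between the pyrone carbon beside the carbonyl and the alkyne carbon with the hydrogen. C3-C6 forms between the pyrone carbon beside the ring oxygen and the alkyne carbon with the pyridine ring. No bond breaks. What happens to the rest? C9-C5 rises to a double bond, C1-C9 drops to a single bond, and C5-C3 drops to a single bond. C7-C6 goes from triple to double.

What is new in the product? A six-membered carbon ring of C1, C7, C6, C3, C5 and C9, spanned between C1 and C3 by the carbonyl carbon and the ring oxygen. C1 now bears its hydrogen, the carbonyl carbon, C9 and C7; C3 bears its hydrogen, the ring oxygen, C5 and C6.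

Geometries from B3LYP-D3(BJ)/def2-SVP; on them electronic energies in the gas phase, barriers from the separated molecules. At B3LYP-D3(BJ)/def2-SVP this step's barrier is 14.1 kcal/mol, at ωB97M-V/def2-TZVP 19.6 kcal/mol: a move by +5.5 kcal/mol. Over 30 steps of the class, computed alike, that change has a median of +4.7 kcal/mol; its middle eight tenths run from +4.1 kcal/mol to +7.1 kcal/mol: this step lies inside that span. In eight of ten or more of these steps the class's median, added to the barrier at B3LYP-D3(BJ)/def2-SVP, gave the barrier at ωB97M-V/def2-TZVP to within 2.4 kcal/mol: on a next step of the class computed alike allow for that much. This step's own sum, 18.8 kcal/mol, misses its barrier at ωB97M-V/def2-TZVP by 0.8 kcal/mol: within the allowance; taken as it is, the barrier at B3LYP-D3(BJ)/def2-SVP misses that at ωB97M-V/def2-TZVP by 5.5 kcal/mol; this step is one of the 30 steps counted.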